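`C/[N+:5]([O-:4])=[CH:3]/c1ccc(F)cc1.C/[CH:8]=[CH:6]/[N+](=O)[O-]`

Two bonds have to be made: C3-C8 forms and O4-C6 forms. They join `C/[N+:5]([O-:4])=[CH:3]/c1ccc(F)cc1` and `C/[CH:8]=[CH:6]/[N+](=O)[O-]` into `C[N:5]1[O:4][C@H:6]([N+](=O)[O-])[C@@H:8](C)[C@H:3]1c1ccc(F)cc1`. The drawn structures show C3-N5 as a double bond that drops to a single bond, and C8-C6 likewise drops to a single bond. The five reacting atoms close a five-membered ring, and the transition state is the endo one. How high is the barrier? And which of several correct numbers is meant by that word?

An energy needs a convention, and here energies are given in electronic energy at M06-2X/def2-TZVP//B3LYP-D3(BJ)/def2-SVP in the gas phase, unless something else is named, and a barrier is counted from the separated molecules. At this level the saddle point has a barrier of 16.0 kcal/mol.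

Zero-point energy is the vibrational energy that a molecule keeps even at absolute zero. At this level going from electronic energy to electronic energy with zero-point energy raises the barrier by 1.5 kcal/mol.

Enthalpy adds the thermal energy of motion at the chosen temperature. In this calculation going from electronic energy to enthalpy moves the barrier by 0.8 kcal/mol, which counts as about the same.

Free energy brings in the entropy term as well, here with every vibration treated as a harmonic oscillator. The calculation gives a barrier of 31.2 kcal/mol in free energy (harmonic, 1 atm) above the separated molecules at M06-2X/def2-TZVP//B3LYP-D3(BJ)/def2-SVP in the gas phase.

In the treatment of low modes after Grimme, the entropy of each vibration is a blend of a harmonic oscillator's and a free rotor's, and the softer the vibration, the more of the rotor goes into it; zero-point energy and enthalpy stay harmonic. With it the calculation gives a barrier of 32.0 kcal/mol in free energy (low modes after Grimme, 1 atm) above the separated molecules at M06-2X/def2-TZVP//B3LYP-D3(BJ)/def2-SVP in the gas phase.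

The standard state fixes the concentration at which each species is counted. On the molar standard state the model gives a barrier of 30.1 kcal/mol in free energy (low modes after Grimme, 1 M) above the separated molecules at M06-2X/def2-TZVP//B3LYP-D3(BJ)/def2-SVP in the gas phase.

Next, what do other levels of theory make of this one geometry? By the calculations, the same saddle point gives a barrier in electronic energy above the separated molecules of 8.9 kcal/mol at B3LYP-D3(BJ)/def2-SVP, 9.7 kcal/mol at M06-2X/def2-SVP, 7.4 kcal/mol at ωB97M-V/def2-SVP, 10.0 kcal/mol at ωB97X-D/def2-SVP and 16.0 kcal/mol at M06-2X/def2-TZVP.

Finally, from where is the climb counted? The two partners form a complex, which is a starting point of its own. At this level the step has a barrier of 25.0 kcal/mol in electronic energy above the complex of the two partners at M06-2X/def2-TZVP//B3LYP-D3(BJ)/def2-SVP in the gas phase, and counted from the complex of the two partners the barrier in electronic energy at B3LYP-D3(BJ)/def2-SVP is 12.2 kcal/mol higher than counted from the separated molecules. Keep basis-set superposition in mind: with a double-zeta basis, partners that sit close use each other's basis functions, so the complex and the saddle point both come out a few kcal/mol too low relative to the separated molecules.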